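`Br[C:6]#[N+:5][O-:8].N#CC/[N:9]=[CH:2]/c1ccccc1`

Two new bonds have to be made here, C6-N9 and O8-C2; keep those labels in view as you read the reaction as drawn: `Br[C:6]#[N+:5][O-:8].N#CC/[N:9]=[CH:2]/c1ccccc1>>N#CC[N:9]1[C:6](Br)=[N:5][O:8][C@H:2]1c1ccccc1`. As drawn, from left to right, this step is a 1,3-dipolar cycloaddition of a nitrile oxide to an imine.

What are the two molecules on the left? The first, `[O-:8][N+:5]#[C:6]Br`, is a nitrile oxide: its backbone runs C6, N5, O8, with bromine on C6, a triple bond C6-N5, a formal plus charge on N5 and a formal minus charge on O8. The second, `N#CC/[N:9]=[CH:2]/c1ccccc1`, is an imine: N9 is double-bonded to C2, C2 carries a phenyl ring and one hydrogen, and N9 carries a methylene group that ends in a cyano group.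

And the right-hand side? There is one molecule, `N#CC[N:9]1[C:6](Br)=[N:5][O:8][C@H:2]1c1ccccc1`, with a ring of five atoms: N9, C6, N5, O8 and C2. Look at the new bonds: C6-N9 joins the carbon that bears bromine to the imine nitrogen, and O8-C2 joins the oxygen to the carbon that bears the phenyl ring.

Which bonds are gone, then? None entirely: no atom leaves its partner. N9-C2 drops to a single bond, and C6-N5, triple on the left, stands as a double bond on the right. What about the formal charges? The product is drawn with none. C2 now has four different substituents, namely hydrogen, the phenyl ring, N9 and O8, and you see the product drawn with one configuration at this centre.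

Electronic energies in the gas phase are used throughout; reaction energies are differences between the separate, relaxed molecules of the two sides; the two levels differ in how the energy is computed, not in the structures: the geometries are those of B3LYP-D3(BJ)/def2-SVP. The reaction energy of this step is -41.1 kcal/mol at B3LYP-D3(BJ)/def2-SVP, -47.7 kcal/mol at ωB97M-V/def2-TZVP, a shift of -6.6 kcal/mol. Within the class, over 74 counted steps, the shift has its median at -4.7 kcal/mol; -6.1 kcal/mol to -3.9 kcal/mol holds eight of ten; among those counted, this step lies under that span. For a further step in this class, the class's rule gives that step's reaction energy at ωB97M-V/def2-TZVP as the one at B3LYP-D3(BJ)/def2-SVP less 4.7 kcal/mol, allowing 1.4 kcal/mol, that span's farthest reach from its median; it is the shift's spread that the margin measures: how near either level comes to the true value is another matter. Applied to this step, the rule turns -41.1 kcal/mol into -45.8 kcal/mol (less 4.7 kcal/mol), against -47.7 kcal/mol at ωB97M-V/def2-TZVP; the difference, 1.9 kcal/mol, is outside the margin.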